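`CC[C:8]1=[CH:2][CH:7]=[CH:9]C1.N#C[CH:4]=[CH2:6]`

What does the group on C8 of a cyclopentadiene, ethyl in one member and chloro in the other, do to its endo cycloaddition with acrylonitrile?

The two dienes are `CC[C:8]1=[CH:2][CH:7]=[CH:9]C1` and `Cl[C:8]1=[CH:2][CH:7]=[CH:9]C1`, and each meets `[CH2:6]=[CH:4]C#N`. In both, the group sits directly on C8, a terminus of the diene and an atom that gains a bond. As drawn, C8 is double-bonded to C2, and C7 to C9. The alkene joins C4, the carbon that carries the cyano group, to C6, its methylene end. Two bonds form: C8-C4 and C9-C6. C8-C2, C7-C9 and C4-C6 each drop to a single bond, while C2-C7 rises to a double bond. The reacting atoms form a ring of six atoms at the transition state, and the arrangement is endo in both members.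

From the structures alone, the forecaster reasoned that this would be a pairing of an electron-rich diene with an electron-poor alkene. The barrier should then follow how well the diene gives electrons to the cyano-activated alkene. The ethyl group was thought to be a mild donor that would make C8 a better nucleophilic terminus toward C4, but that choice of atoms is probably mistaken: a donor on C8 mainly makes the far terminus, C9, more nucleophilic, and the electrophilic end of the alkene is C6. The chloro group should pull electron density from the diene and raise the barrier slightly. The forecaster judged that the extra size of ethyl at C8 would cost something. The forecaster concluded that the electronic help would outweigh that cost. It expected the ethyl member to have the lower barrier by a stated margin.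

Unless something else is named, an energy here is an electronic energy at ωB97M-V/def2-TZVP on geometries from B3LYP-D3(BJ)/def2-SVP in the gas phase, and a barrier is counted from the separated molecules. On the direction of the effect, the blind forecast that the ethyl member would have the lower barrier holds: the barrier in electronic energy above the separated molecules at ωB97M-V/def2-TZVP//B3LYP-D3(BJ)/def2-SVP in the gas phase for the ethyl member, 12.8 kcal/mol, is lower than that for the chloro member, 14.2 kcal/mol. The blind forecast of 1.5 kcal/mol for the gap by which the ethyl member would lie below the other, both barriers taken in electronic energy above the separated molecules at ωB97M-V/def2-TZVP//B3LYP-D3(BJ)/def2-SVP in the gas phase, came out 0.1 kcal/mol too large, which counts as a hit. In the calculation, the barrier in electronic energy above the separated molecules at ωB97M-V/def2-TZVP//B3LYP-D3(BJ)/def2-SVP in the gas phase of the ethyl member lies 1.4 kcal/mol below that of the chloro member.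

The next thing to examine is the transition state of each member. The group stands on C8. The bond to ask about is C8-C4, then C9-C6 at the other terminus. C8-C4 at the transition state of the ethyl member, 2.40 Å, is longer than C9-C6, 2.09 Å. Turning to the chloro member, C8-C4 at the transition state of the chloro member, 2.39 Å, is longer than C9-C6, 2.09 Å.

How far the forming bonds have come is a matter of bond order, and by bond order is meant the Wiberg bond order in the IAO basis, at B3LYP-D3(BJ)/def2-SVP. Across the pair, the two members are about the same in the C8-C4 distance, the C9-C6 distance, the mean share of their change in bond order that the two forming bonds have made and the synchronicity, all at the transition state. As to the position along the path, the transition state is early in both members.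

The step ends at `CC[C@]12C=C[C@H](C[C@@H]1C#N)C2` for the ethyl member and `N#C[C@H]1C[C@H]2C=C[C@]1(Cl)C2` for the chloro member. For these two end points, the reaction energy in electronic energy between the separate, relaxed molecules of the two sides at ωB97M-V/def2-TZVP//B3LYP-D3(BJ)/def2-SVP in the gas phase for the chloro member, -32.1 kcal/mol, and that for the ethyl member, -32.2 kcal/mol, are about the same. One further comparison of barriers remains, and the barrier in electronic energy above the separated molecules at B3LYP-D3(BJ)/def2-SVP in the gas phase for the chloro member, 8.7 kcal/mol, is higher than that for the ethyl member, 7.4 kcal/mol.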